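`[CH2:9]=[S+:2][O-:5].C[C:3]#[C:6]C(F)(F)F`

Start with what stays put in both reactions, and keep your pencil ready. The partner `[CH2:9]=[S+:2][O-:5]` is identical each time, with C9 doubly bonded to S2 and O5 attached to S2. The alkyne also carries a methyl group on C3 each time, and its triple bond runs from C3 to C6. The bond changes are shared as well: C9-C3 forms, O5-C6 forms, and C9-S2 drops to a single bond. Here is the reaction for one of the two: `[CH2:9]=[S+:2][O-:5].C[C:3]#[C:6]C(F)(F)F>>C[C:3]1=[C:6](C(F)(F)F)[O:5][S:2][CH2:9]1`. Draw the product and you get a five-membered ring of C3, C6, O5, S2 and C9, with a double bond between C3 and C6 and with S2 between O5 and C9.

What is changed, then? The group on C6: trifluoromethyl in `C[C:3]#[C:6]C(F)(F)F`, 3,5-difluorophenyl in `C[C:3]#[C:6]c1cc(F)cc(F)c1`. Where does it sit? C6 is an atom that gains a bond, and the varied group is attached straight to it.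

That leaves you with three questions. Does the barrier move, and in which direction? What happens to the new bond at C6? And what happens at C3, the other end of the alkyne?

Take the barrier, with one word on the energies: what follows is electronic energy at ωB97M-V/def2-TZVP on geometries from B3LYP-D3(BJ)/def2-SVP in the gas phase wherever nothing else is named, with each barrier counted from the complex of the two partners. In the calculation, from the trifluoromethyl member to the 3,5-difluorophenyl member the barrier in electronic energy above the complex of the two partners at ωB97M-V/def2-TZVP//B3LYP-D3(BJ)/def2-SVP in the gas phase goes up by 2.2 kcal/mol, from 25.2 kcal/mol to 27.4 kcal/mol.

Now look inside the two transition states. The charges are IAO charges and the bond orders are of Wiberg's kind, in the IAO basis, at B3LYP-D3(BJ)/def2-SVP. The group sits on C6. The bond to ask about now is O5-C6. How far has it come? The share of its change in bond order that O5-C6 has made at the transition state of the trifluoromethyl member, 27%, is larger than that at the transition state of the 3,5-difluorophenyl member, 17%. And how far has C9-C3 come, at the other end of the alkyne? The share of its change in bond order that C9-C3 has made at the transition state of the trifluoromethyl member, 33%, is smaller than that at the transition state of the 3,5-difluorophenyl member, 42%. Stay with the 3,5-difluorophenyl member for a moment: which of its two new bonds has come further? C9-C3 is further along than O5-C6 at the transition state of the 3,5-difluorophenyl member. Where on the path do these saddle points stand? The transition state is early in both members.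

Next, the charges, atom by atom. What sits on C6, the carbon that carries the group? The charge on C6 at the transition state of the trifluoromethyl member, -0.05 e, is more negative than that at the transition state of the 3,5-difluorophenyl member, 0.01 e. Turn to the two atoms of C9-C3: the two members are about the same in the charge on C9 and the charge on C3, all at the transition state. Where does the step end? The reaction energy in electronic energy between the minima at the two ends of the path at ωB97M-V/def2-TZVP//B3LYP-D3(BJ)/def2-SVP in the gas phase for the trifluoromethyl member, -48.4 kcal/mol, is lower than that for the 3,5-difluorophenyl member, -45.5 kcal/mol.

One reacting atom remains, the partner of C6 in the new bond. What charge does O5 carry at each transition state? The charge on O5 at the transition state of the 3,5-difluorophenyl member, -0.74 e, is more negative than that at the transition state of the trifluoromethyl member, -0.68 e. Does the charge on O5 go along with the barrier here?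

In this pair the lower barrier in electronic energy above the complex of the two partners at ωB97M-V/def2-TZVP//B3LYP-D3(BJ)/def2-SVP in the gas phase goes with the less negative charge on O5 at the transition state.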